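`Cl[C:8](=[CH2:1])[CH:3]=[O:2].CCO[CH:4]=[CH2:7]`

Chlorine sits on C8 of `[CH2:1]=[C:8](Cl)[CH:3]=[O:2]`. The same carbon carries the aldehyde group, C3 with its oxygen O2, and a double bond to the methylene end C1. In `[CH2:7]=[CH:4]OCC` an ethoxy group and a hydrogen sit on C4, and C7 is the methylene end of the double bond. Drawn with its labels, the step is `Cl[C:8](=[CH2:1])[CH:3]=[O:2].CCO[CH:4]=[CH2:7]>>CCO[C@@H:4]1[O:2][CH:3]=[C:8](Cl)[CH2:1][CH2:7]1`.

As drawn, from left to right, this step is a hetero-Diels-Alder reaction of a heterodiene with an alkene.

Which atoms of each molecule take part? The heterodiene runs C1, C8, C3, O2: two double bonds joined through the single bond C8-C3, with chlorine on the inner carbon C8 and hydrogen on the inner carbon C3. Its ends are C1 and O2. The alkene offers C4 and C7.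

Which ends are joined? The two methylene ends meet: C1-C7 forms. The aldehyde oxygen meets the carbon that bears the ethoxy group: O2-C4 forms. Two bonds form in all.

What becomes of the bonds already there? C8-C3 rises to a double bond. C1-C8 drops to a single bond, C3-O2 drops to a single bond, and C7-C4 drops to a single bond.

What shape does the saddle point have? There the reacting atoms form a ring of six atoms, and the transition state is exo.

What is new in `CCO[C@H:4]1[CH2:7][CH2:1][C:8](Cl)=[CH:3][O:2]1`? It holds a six-membered ring with one oxygen in it. C4 now bears the ring oxygen O2 as well as the ethoxy group, and it is a stereocentre as drawn. Chlorine stays on C8.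

Geometries from B3LYP-D3(BJ)/def2-SVP; on them electronic energies in the gas phase, barriers from the separated molecules. -6.1 kcal/mol: by so much this step's barrier moves from B3LYP/def2-SVP, 15.0 kcal/mol, to B3LYP-D3(BJ)/def2-SVP, 8.9 kcal/mol. In its class, 153 steps computed alike, the same change comes to -7.4 kcal/mol in the median and to between -8.5 kcal/mol and -6.5 kcal/mol in eight of ten: this step lies over the upper end of that span. Add the class's median to a barrier at B3LYP/def2-SVP: in eight of ten or more of these steps the sum lay within 1.1 kcal/mol of the barrier at B3LYP-D3(BJ)/def2-SVP; on a next step of the class allow for as much. On this step itself 15.0 kcal/mol with the median added gives 7.6 kcal/mol, 1.3 kcal/mol from the 8.9 kcal/mol at B3LYP-D3(BJ)/def2-SVP: outside that allowance.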